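The bonds to make and break can be read straight off the labels in `[BH3-:4][NH3+:7].CC(C)(CC#N)[CH:1]=[O:3]>>[BH2:4][NH2:7].CC(C)(CC#N)[CH2:1][OH:3]`: H7-O3 and H4-C1 form, H7-N7 and B4-H4 break. What are you looking at on the left of the arrow? One molecule is `[BH3-:4][NH3+:7]`, in which B4 and N7 are joined to each other. B4 carries a formal negative charge and three hydrogens, H4 among them. N7 carries a formal positive charge and three hydrogens, H7 among them. The other molecule is `CC(C)([CH:1]=[O:3])CC#N`, where C1 is doubly bonded to O3 and bears one hydrogen of its own.

As drawn, from left to right, this step is a transfer of two hydrogens from an amine borane to a carbonyl group.

So where does each hydrogen go? Follow H4 with your finger: it leaves B4 and ends on C1. Now follow H7: it leaves N7 and ends on O3. You can see that boron gives its hydrogen to carbon, and nitrogen gives its hydrogen to oxygen. Both changes belong to the same step, and no intermediate is drawn between the two sides of the arrow.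

What do you find on the right? One product is `CC(C)([CH2:1][OH:3])CC#N`, an alcohol. Its C1 now bears two hydrogens, the former H4 and the one it had from the start, and its O3 bears the former H7. C1-O3 drops to a single bond. The other product is `[BH2:4][NH2:7]`, in which B4 and N7 each keep two hydrogens and the formal charges are gone.

Now look at what the reacting atoms bear. B4 and N7 have hydrogens and each other, and no carbon group sits on either of them. What stands next to C1? It is a carbon with no hydrogen, and that carbon holds two methyl groups and a methylene group. The cyano group sits on that methylene, so it stands away from the reacting atoms, and it is drawn alike on both sides of the arrow. On the left, O3 is bonded to C1 alone.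

Energies are electronic, at B3LYP-D3(BJ)/def2-SVP in the gas phase, counted from the complex of the two partners; how far a bond has come means the share made of its change in Wiberg bond order between the path's two ends. 8.3 kcal/mol up to the saddle point, -18.2 kcal/mol from end to end of the path. At the saddle point H7-O3 measures 1.43 Å (bond order 0.25), H4-C1 measures 1.36 Å (bond order 0.45), H7-N7 measures 1.12 Å (bond order 0.64) and B4-H4 measures 1.38 Å (bond order 0.49). The 235 steps of its class, computed alike, have a median of 38% for how far the four forming and breaking bonds have come at the saddle point, and eight of ten lie between 34% and 40%; here it is 38% on the mean: this step lies inside that span. Halved at the median of their reaction energies, -17.5 kcal/mol, these steps show a median of 36% at the saddle points of the more downhill half and of 39% in the other half: in this class the bonds have come less far at the saddle points of the more downhill steps; this step is of the more downhill half. Beside two other classes computed alike, from the most downhill on, each with its median reaction energy and the median of how far the bonds have come at its saddle points: a 1,3-dipolar cycloaddition of an azomethine imine to an alkyne, 58 steps: -58.4 kcal/mol, 24%; this step's class, 235 steps: -17.5 kcal/mol, 38%; a [2+2] cycloreversion of a 4-alkylidene beta-lactone to two ketenes, 54 steps: +24.5 kcal/mol, 57%. In this step's class the bonds have come within 4 points of the class's median in eight of ten or more of the steps: so much to allow for on a next step of the class; less far the more downhill that next step is.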